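What could the forecaster see? The two drawn molecules, the bonds that change, the level and the medium. What could it not see? Any number of the calculation. You start from the same drawings.

Partner A is `[CH2:7]=[CH:5]/[CH:2]=[CH:6]\Cl`, which bears C2, C5, C6 and C7, and partner B is `C/[CH:4]=[CH:1]\C#N`, which bears C1 and C4. C6 carries the chlorine, C1 the cyano group and C4 the methyl group, while C7 is the unsubstituted end of the chain. Two bonds form, C7-C4 and C6-C1, and a ring of six atoms closes. C5-C2 rises to a double bond, and C7-C5, C2-C6 and C4-C1 each drop to a single bond.

How would you get from there to the lengths of the two new bonds? The forecaster reasoned that the cyano group on C1 would make C4 the most electrophilic carbon. It expected C7 to carry the larger share of the donor character, so C7-C4 should be the tighter contact. The forecaster thought that the methyl group on C4 would rub against a hydrogen on C7, and that this would keep C7-C4 from getting very short. The chlorine on C6 and the cyano group on C1 should get in each other's way on the same forming bond, so C6-C1 should be the longer of the two.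

And the barrier? Partner A would have to take up the planar s-cis shape with its chlorine turned inward, and that should cost energy. The forecaster argued that bringing two molecules together in the gas phase would carry a large entropic penalty. The forecaster inferred a number for the barrier from these costs. The forecaster pictured a concerted step and assumed that the transition state would sit midway along the path, neither reactant-like nor product-like.

Now to the calculation, and to the lengths. Take the methyl side of the ring: the optimised structure has C7-C4 measuring 2.14 Å at the transition state. The forecast of 2.15 Å for C7-C4 came out 0.01 Å too long, which counts as a hit. On the chlorine side, the saddle point shows C6-C1 measuring 2.37 Å. The forecast of 2.35 Å for C6-C1 came out 0.02 Å too short, which counts as a hit. For scale, the path ends with C7-C4 measuring 1.53 Å at the product end of the path and C6-C1 measuring 1.54 Å.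

Now the energies. Energies are given in free energy (low modes after Grimme, 1 atm) at ωB97X-D/def2-SVP//B3LYP-D3(BJ)/def2-SVP in the gas phase, unless something else is named, and a barrier is counted from the separated molecules. What about the frontier orbitals? The gap from the HOMO of partner A to the LUMO of partner B at B3LYP-D3(BJ)/def2-SVP, 5.0 eV, is smaller than the gap from the HOMO of partner B to the LUMO of partner A at B3LYP-D3(BJ)/def2-SVP, 6.3 eV. What does it cost to bend the two partners into their shapes at the saddle point? The electronic distortion energy of partner B at B3LYP-D3(BJ)/def2-SVP in the gas phase, 12.8 kcal/mol, is smaller than that of partner A, 24.9 kcal/mol. Against that stands an electronic interaction energy of -17.2 kcal/mol between the two distorted partners at the transition state at B3LYP-D3(BJ)/def2-SVP in the gas phase. Next comes a 20.6 kcal/mol barrier in electronic energy above the separated molecules at B3LYP-D3(BJ)/def2-SVP in the gas phase. Now to free energy, where on the geometries optimised at B3LYP-D3(BJ)/def2-SVP, the saddle point's and those of the minima on both sides, the barrier in free energy (low modes after Grimme, 1 atm) above the separated molecules in the gas phase comes to 36.3 kcal/mol at B3LYP-D3(BJ)/def2-SVP, 36.4 kcal/mol at B3LYP-D3(BJ)/6-31G(d), 34.7 kcal/mol at PBE0-D3(BJ)/def2-SVP, 37.7 kcal/mol at PBE0-D3(BJ)/def2-TZVP and 41.0 kcal/mol at ωB97X-D/def2-SVP. The blind forecast of 33.0 kcal/mol for the barrier in free energy (low modes after Grimme, 1 atm) above the separated molecules at ωB97X-D/def2-SVP//B3LYP-D3(BJ)/def2-SVP in the gas phase came out 8.0 kcal/mol too low. Past the saddle point you reach a reaction energy of -30.7 kcal/mol in free energy (low modes after Grimme, 1 atm) between the separate, relaxed molecules of the two sides at ωB97X-D/def2-SVP//B3LYP-D3(BJ)/def2-SVP in the gas phase.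

One question remains, the look of the transition state, and for it you need a yardstick: by bond order is meant the Wiberg bond order in the IAO basis, at B3LYP-D3(BJ)/def2-SVP. The new bonds reach a bond order of 0.42 for C7-C4 at the transition state and a bond order of 0.30 for C6-C1. Inside partner A, the calculation has a bond order of 1.40 for C5-C2, a bond order of 1.45 for C7-C5 and a bond order of 1.48 for C2-C6. In partner B you read a bond order of 1.41 for C4-C1. How far have the new bonds come? C7-C4 stands at 42% of its change in bond order, and C6-C1 stands at 31% of its change in bond order. The two forming bonds have made 37% of their change in bond order on average, with a synchronicity of 0.84 at the transition state. Along the path the bonds change in one stage. The blind forecast that the transition state would be central does not hold: the saddle point is early.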